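The reactant end of the path is the place to begin, with every bond still as drawn on the left: `COC(=O)[C:2]#[N+:6][N-:4]C.c1csc([CH:8]=[O:3])c1>>COC(=O)[C:2]1=[N:6][N:4](C)[C@H:8](c2cccs2)[O:3]1`. As drawn, from left to right, this step is a 1,3-dipolar cycloaddition of a nitrile imine to a carbonyl group.

The first molecule, `C[N-:4][N+:6]#[C:2]C(=O)OC`, holds a chain of three atoms that carries the formal charges: C2 is triply bonded to N6, and N6 is singly bonded to N4. N6 bears a formal positive charge and N4 a formal negative one. C2 carries the ester group, joined through its carbonyl carbon, and N4 carries a methyl group. The second molecule, `[O:3]=[CH:8]c1cccs1`, has its reacting group at C8, which holds one hydrogen and the thiophene ring and is doubly bonded to O3. The ring carbon bonded to C8 is also bonded to sulfur. In the drawn product, C2, N6, N4, C8 and O3 make up a five-membered ring, and C8 is a stereocentre. In that ring, C2 keeps the ester group, N4 keeps the methyl group, and C8 keeps the thiophene ring. Closing the ring takes two new bonds: C2-O3 forms at one end of the chain, and N4-C8 forms at the other. O3-C8 drops to a single bond. C2-N6 is drawn triple on the left and double on the right.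

Two conventions apply to all that comes. Energies are given in electronic energy at B3LYP-D3(BJ)/def2-SVP in the gas phase, unless something else is named, and a barrier is counted from the complex of the two partners. By bond order is meant the Wiberg bond order in the IAO basis, by charge the IAO charge.

Along the path, the pairs to watch are C2 with O3 and N4 with C8, the atoms of the two new bonds. 24% into the stretch of the path in which the bonds change, the electronic energy at B3LYP-D3(BJ)/def2-SVP in the gas phase stands at 8.2 kcal/mol above the complex of the two partners; C2-O3 is 2.24 Å long (bond order 0.13), N4-C8 is 2.39 Å long (0.14).

Where does the transition state lie? The transition state lies at 41% of the stretch of the path in which the bonds change. How high does it stand? For this saddle point the calculation finds a barrier in electronic energy above the complex of the two partners at B3LYP-D3(BJ)/def2-SVP in the gas phase that comes to 9.8 kcal/mol. Beside it stands a barrier in electronic energy above the complex of the two partners at ωB97M-V/def2-TZVP//B3LYP-D3(BJ)/def2-SVP in the gas phase that comes to 12.2 kcal/mol. How far have C2-O3 and N4-C8 changed at the transition state, taken as a pair? The two forming bonds have made 26% of their change in bond order at the transition state, on average: by that measure (under 40% early, over 60% late) it is early; where it lies on the way, in per cent of the stretch, is another measure. Along the path the bonds change in one stage.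

C2-O3 and N4-C8 are the bonds to read once more, now on the other side of the transition state. 99% into the stretch of the path in which the bonds change, the electronic energy at B3LYP-D3(BJ)/def2-SVP in the gas phase stands at 29.3 kcal/mol below the complex of the two partners; C2-O3 is 1.41 Å long (bond order 0.98), N4-C8 is 1.61 Å long (0.87). At 99% of that stretch the path is not yet at its end: the energy there lies 8.8 kcal/mol above the minimum at the product end of the path. The step comes with a reaction energy of -38.1 kcal/mol in electronic energy between the minima at the two ends of the path at B3LYP-D3(BJ)/def2-SVP in the gas phase.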